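Here is what we have on the board: `C1COC([C:5]#[C:7][CH2:6][B:2]2OCCO2)O1.[CH2:8]=[O:3]>>C1COC([C:5](=[C:7]=[CH2:6])[CH2:8][O:3][B:2]2OCCO2)O1`. C5-C8 and B2-O3 have to form, and C6-B2 has to break. Alongside them, O3-C8 drops to a single bond and C7-C6 rises to a double bond, while C5-C7 is drawn triple on the left and double on the right.

The step drawn here, read from left to right, is a propargylboration of an aldehyde, in which the far end of the triple bond takes the carbonyl carbon over a ring of six.

Partner A is `[C:7](#[C:5]C1OCCO1)[CH2:6][B:2]1OCCO1`, which bears B2, C5, C6 and C7, and partner B is `[CH2:8]=[O:3]`, which bears O3 and C8.

Let us look at the neighbours of the reacting atoms. C5 carries a carbon that stands between the two oxygens of a five-membered ring. B2 sits in a five-membered ring of its own, with two oxygens bonded to it, and its remaining bond goes to C6, a methylene carbon. C8 carries two hydrogens and nothing else.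

We can now write our questions on the board. How long are the forming and breaking bonds at the saddle point? Which of them moves first? Which partner gives up charge? What does it cost to bend each partner into shape? How high is the climb, and where does the step end?

We start with the geometry. At the transition state, B2, O3, C8, C5, C7 and C6 form a ring of six atoms. The optimised structure has C5-C8 at 2.25 Å and B2-O3 at 1.56 Å and C6-B2 at 1.72 Å at the transition state. For scale, the path starts from a C6-B2 distance of 1.58 Å at the reactant end of the path and ends at a C5-C8 distance of 1.52 Å at the product end of the path and a B2-O3 distance of 1.35 Å.

Next we ask how far each bond has come, and the bond orders are of Wiberg's kind, in the IAO basis and the charges are IAO charges, at B3LYP-D3(BJ)/def2-SVP. In the calculation, B2-O3 has made 60% of its change in bond order at the transition state; C5-C8 has made 27% of its change in bond order, and C6-B2 has made 26% of its change in bond order. Across the set, the three forming and breaking bonds have made 37% of their change in bond order on average. Where does that put the saddle point between reactant and product? The saddle point is early. And how do the bonds move along the path? Along the path the bonds change in one stage. As for the sequence, along the path B2-O3 changes before C5-C8, and along the path C6-B2 lags behind B2-O3.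

Which way does charge run between the partners? Partner B has given up 0.12 e of charge at the transition state, and partner A has taken up 0.12 e of charge at the transition state. On O3 itself, the calculation has -0.39 e on O3 at the reactant end of the path and then -0.30 e on O3 at the transition state. And what about the frontier orbitals of the two partners? The gap from the HOMO of partner A to the LUMO of partner B at B3LYP-D3(BJ)/def2-SVP, 5.5 eV, is smaller than the gap from the HOMO of partner B to the LUMO of partner A at B3LYP-D3(BJ)/def2-SVP, 7.9 eV.

We turn to energies now, and unless the sentence names something else, read every energy as enthalpy at B3LYP-D3(BJ)/def2-TZVP on geometries from B3LYP-D3(BJ)/def2-SVP in the gas phase and every barrier as measured from the separated molecules. What does it cost, in electronic energy, to bend each partner into shape? The electronic distortion energy of partner A at B3LYP-D3(BJ)/def2-SVP in the gas phase, 36.5 kcal/mol, is larger than that of partner B, 6.4 kcal/mol. Opposite that cost, the calculation places an electronic interaction energy of -45.8 kcal/mol between the two distorted partners at the transition state at B3LYP-D3(BJ)/def2-SVP in the gas phase.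

How high is the climb, then? Computed, it comes out as a barrier of 3.1 kcal/mol above the separated molecules, in enthalpy at B3LYP-D3(BJ)/def2-TZVP//B3LYP-D3(BJ)/def2-SVP in the gas phase. And where does the step end? The path finishes with a reaction energy that comes to -43.8 kcal/mol between the separate, relaxed molecules of the two sides, in enthalpy at B3LYP-D3(BJ)/def2-TZVP//B3LYP-D3(BJ)/def2-SVP in the gas phase.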